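`Fc1ccccc1[C:8]#[N+:3][O-:6].CS[CH:2]=[CH2:5]`

Let us draw the ring of five atoms in which everything happens: C8, N3 and O6 from `Fc1ccccc1[C:8]#[N+:3][O-:6]`, C2 and C5 from `CS[CH:2]=[CH2:5]`. Two new bonds close it. C8-C2 forms at the carbon that carries the methylthio group, and O6-C5 forms at the methylene end. In the drawing the triple bond C8-N3 drops to a double bond and C2-C5 drops to a single bond, and what we get is `CS[C@@H:2]1[C:8](c2ccccc2F)=[N:3][O:6][CH2:5]1`. So there is one saddle point on the board. How high is it, and what do we mean when we say so? Which kind of energy do we quote, and from where do we count?

We write our convention on the board: energies are given in electronic energy at ωB97M-V/def2-TZVP//B3LYP-D3(BJ)/def2-SVP in the gas phase, unless something else is named, and a barrier is counted from the separated molecules. On that footing the calculation gives a barrier of 16.6 kcal/mol in electronic energy above the separated molecules at ωB97M-V/def2-TZVP//B3LYP-D3(BJ)/def2-SVP in the gas phase.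

Now we walk through the kinds of energy, one at a time. With the vibrations of the ground state included we have a barrier of 17.2 kcal/mol in electronic energy with zero-point energy above the separated molecules at ωB97M-V/def2-TZVP//B3LYP-D3(BJ)/def2-SVP in the gas phase. The thermal terms come next, and we write a barrier of 16.9 kcal/mol in enthalpy above the separated molecules at ωB97M-V/def2-TZVP//B3LYP-D3(BJ)/def2-SVP in the gas phase. Then the step to free energy, where the same saddle point carries a barrier of 29.1 kcal/mol in free energy (harmonic, 1 atm) above the separated molecules at ωB97M-V/def2-TZVP//B3LYP-D3(BJ)/def2-SVP in the gas phase. How much hangs on the softest vibrations? Treating them differently, we find a barrier of 30.3 kcal/mol in free energy (low modes after Grimme, 1 atm) above the separated molecules at ωB97M-V/def2-TZVP//B3LYP-D3(BJ)/def2-SVP in the gas phase.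

One choice is still hidden in those last two lines. The standard state of a free energy for dissolved species is a fixed reference concentration of every species, in place of the fixed reference pressure used for a gas. Rewritten for that state, the computed value is a barrier of 28.4 kcal/mol in free energy (low modes after Grimme, 1 M) above the separated molecules at ωB97M-V/def2-TZVP//B3LYP-D3(BJ)/def2-SVP in the gas phase.

So much for the kind of energy; now the starting point of the count. From where else can we count, and what does the climb look like from there? In the bare quantity we began with, the saddle point stands as a barrier of 22.6 kcal/mol in electronic energy above the complex of the two partners at ωB97M-V/def2-TZVP//B3LYP-D3(BJ)/def2-SVP in the gas phase. In free energy with the soft modes treated as above, it is a barrier of 23.6 kcal/mol in free energy (low modes after Grimme, 1 atm) above the complex of the two partners at ωB97M-V/def2-TZVP//B3LYP-D3(BJ)/def2-SVP in the gas phase. How far apart do the two zeros lie at the level of the geometries themselves? There, counted from the complex of the two partners the barrier in electronic energy at B3LYP-D3(BJ)/def2-SVP in the gas phase is 8.7 kcal/mol higher than counted from the separated molecules. One caution: in a basis of this size each partner borrows the other's basis functions once the two are close, which lowers the complex and the transition state by a few kcal/mol against the separated molecules (basis-set superposition).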